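What is the barrier of the step `O=[C:9]1[CH2:5][C@@:4](c2cccc(Cl)c2)(C(F)(F)F)[O:3]1>>O=[C:9]=[O:3].FC(F)(F)[C:4](c1cccc(Cl)c1)=[CH2:5]`, and which numbers can stand for it?

C4 carries the trifluoromethyl group and a meta-chlorophenyl ring, and it is bonded to the ring oxygen O3 and to the methylene carbon C5. C9 is the carbonyl carbon, joined to both O3 and C5. The reactant holds a four-membered ring. C5-C9 and C4-O3 break, C5-C4 rises to a double bond, and O3-C9 rises to a double bond.

As drawn, from left to right, this step is a loss of carbon dioxide from a beta-lactone ([2+2] cycloreversion to an alkene).

The forecaster reasoned that the tertiary, benzylic C4 would carry positive charge as C4-O3 lengthened. It argued that the trifluoromethyl group would work against that charge. The chlorophenyl ring should offer only slight help through conjugation. The forecaster concluded that these groups would raise the barrier. For the reaction energy, the forecaster reasoned that opening the ring and forming carbon dioxide and a conjugated alkene would outweigh the two single bonds lost. The new double bond should gain little from the trifluoromethyl group. It expected a clear net release of energy.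

Barriers are counted from the reactant at its lowest located minimum; unless something else is named they are given in electronic energy, in the gas phase, at ωB97M-V/def2-TZVP//B3LYP-D3(BJ)/def2-SVP. For the bare electronic energy, the calculation gives a barrier in electronic energy above the reactant at its lowest located minimum at ωB97M-V/def2-TZVP//B3LYP-D3(BJ)/def2-SVP in the gas phase that comes to 46.5 kcal/mol. The blind forecast of 38.0 kcal/mol for the barrier in electronic energy above the reactant at its lowest located minimum at ωB97M-V/def2-TZVP//B3LYP-D3(BJ)/def2-SVP in the gas phase was 8.5 kcal/mol too low.

The first correction, zero-point energy, brings a barrier in electronic energy with zero-point energy above the reactant at its lowest located minimum at ωB97M-V/def2-TZVP//B3LYP-D3(BJ)/def2-SVP in the gas phase that comes to 44.3 kcal/mol. Next comes a barrier in enthalpy above the reactant at its lowest located minimum at ωB97M-V/def2-TZVP//B3LYP-D3(BJ)/def2-SVP in the gas phase that comes to 44.6 kcal/mol. The harmonic vibrations then yield a barrier in free energy (harmonic, 1 atm) above the reactant at its lowest located minimum at ωB97M-V/def2-TZVP//B3LYP-D3(BJ)/def2-SVP in the gas phase that comes to 43.9 kcal/mol.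

The treatment of low modes after Grimme gives each vibration an entropy between that of a harmonic oscillator and that of a free rotor, the closer to the rotor the softer the vibration, and it keeps zero-point energy and enthalpy harmonic. This treatment yields a barrier in free energy (low modes after Grimme, 1 atm) above the reactant at its lowest located minimum at ωB97M-V/def2-TZVP//B3LYP-D3(BJ)/def2-SVP in the gas phase that comes to 43.9 kcal/mol. A change of standard state completes the series with a barrier in free energy (low modes after Grimme, 1 M) above the reactant at its lowest located minimum at ωB97M-V/def2-TZVP//B3LYP-D3(BJ)/def2-SVP in the gas phase that comes to 43.9 kcal/mol.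

A second starting point of the count yields a barrier in electronic energy above the minimum at the reactant end of the path at ωB97M-V/def2-TZVP//B3LYP-D3(BJ)/def2-SVP in the gas phase that comes to 46.5 kcal/mol.

The step comes with a reaction energy of -14.5 kcal/mol in electronic energy between the minima at the two ends of the path at B3LYP-D3(BJ)/def2-SVP in the gas phase. The single-point energies give a reaction energy of -11.7 kcal/mol in electronic energy between the minima at the two ends of the path at ωB97M-V/def2-TZVP//B3LYP-D3(BJ)/def2-SVP in the gas phase. Separation brings a reaction energy of -9.2 kcal/mol in electronic energy between the separate, relaxed molecules of the two sides at ωB97M-V/def2-TZVP//B3LYP-D3(BJ)/def2-SVP in the gas phase. The blind forecast of -13.0 kcal/mol for the reaction energy in electronic energy between the separate, relaxed molecules of the two sides at ωB97M-V/def2-TZVP//B3LYP-D3(BJ)/def2-SVP in the gas phase was 3.8 kcal/mol too low.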